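Start with what is drawn. The reactant `C[CH:8]=[C:9]=[N:7][CH:5]=[O:6]` is an open chain: a methyl group sits on C8, C8 is doubly bonded to C9, C9 is doubly bonded to N7, and N7 carries a formyl group made of C5 and O6. The product `C[CH:8]1[O:6][CH:5]=[N+:7]=[C-:9]1` is a ring of five atoms in which the methyl-bearing C8 now has four single bonds, one of them to O6. The new bond is C8-O6, which forms. C8-C9 drops to a single bond, C5-O6 drops to a single bond, and C5-N7 rises to a double bond. As drawn, the ring carries a positive formal charge on N7 and a negative one on C9. No bond breaks.

What would one expect from these drawings alone? The forecaster reasoned that the formyl oxygen should be a weak nucleophile. It reasoned that a ketenimine would normally take an incoming group at its central carbon, whereas here the methyl-bearing end would have to accept the bond. The forecaster judged that the charge-separated ring should gain little stabilisation, so the closure would probably cost energy overall. It reasoned that the cumulated chain would need to be pulled round before any bonding could pay back. The forecaster concluded that the price of the step should be large. The forecaster argued that the transition state would look like the closed ring because the product was thought to lie high. The forecaster thought that only one bond forms and the rest of the electrons should move along with it, so the path would pass one transition state with no pause.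

Now the path itself, from the open chain toward the ring. Two conventions come in at this point: energies are given in electronic energy at B3LYP-D3(BJ)/def2-SVP in the gas phase, unless something else is named, and a barrier is counted from the minimum at the reactant end of the path. Also, by bond order is meant the Wiberg bond order in the IAO basis. The thing to watch is the gap between O6 and the methyl-bearing carbon. In the middle region, 53% into the stretch of the path in which the bonds change, the electronic energy at B3LYP-D3(BJ)/def2-SVP in the gas phase stands at 41.2 kcal/mol above the minimum at the reactant end of the path; C8-O6 is 1.94 Å long (bond order 0.30). The next place to look is close to the ring end of the same stretch, again at the oxygen-carbon contact. There, 96% into that stretch the energy stands at 43.2 kcal/mol; C8-O6 is 1.58 Å long (bond order 0.73).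

How high is the top of the path? The calculation gives a barrier in electronic energy above the minimum at the reactant end of the path at B3LYP-D3(BJ)/def2-SVP in the gas phase that comes to 44.5 kcal/mol. On the same geometries, a second method yields a barrier in electronic energy above the minimum at the reactant end of the path at ωB97M-V/def2-TZVP//B3LYP-D3(BJ)/def2-SVP in the gas phase that comes to 39.1 kcal/mol. On the height, the blind forecast of 35.0 kcal/mol for the barrier in electronic energy above the minimum at the reactant end of the path at B3LYP-D3(BJ)/def2-SVP in the gas phase was 9.5 kcal/mol too low. As to where the top lies, the blind forecast that the transition state would be late holds: judged by how far the bond changes have come, the transition state is late. The forecast that the path would run in one stage holds: along the path the bonds change in one stage.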